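Notes to self on one nitrone and two alkynes. Start with the drawing of the pyridyl case: `C1CC1[N+:9](=[CH2:4])[O-:3].c1cncc(C[C:6]#[CH:7])c1>>c1cncc(C[C:6]2=[CH:7][CH2:4][N:9](C3CC3)[O:3]2)c1`. The nitrone `[CH2:4]=[N+:9]([O-:3])C1CC1` is the same in both members. It carries a cyclopropyl group on N9, a positive formal charge on N9 and a negative one on O3, and its reacting ends are the methylene carbon C4 and O3. The alkyne `[CH:7]#[C:6]Cc1cccnc1` has its terminal carbon C7 and its inner carbon C6, and C6 holds a methylene group. Two bonds form, C4-C7 and O3-C6, so a five-membered ring closes. As drawn, C4-N9 drops to a single bond and C7-C6 ends as the double bond of the ring, while the formal charges are gone from the product.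

The one change sits further off. In the 3-pyridyl member, the methylene on C6 holds the pyridine ring. In the (methoxycarbonyl)methyl member, `[CH:7]#[C:6]CCC(=O)OC`, that same methylene holds the ester-bearing group. Both groups stand one saturated carbon away from C6.

From the structures the forecaster reasoned that this saturated carbon would insulate the triple bond from either group. It expected only weak inductive effects to remain. The forecaster judged that the two groups would withdraw to a similar degree. It expected the polarization of the alkyne to stay nearly identical across the pair. Contacts through space in the gas phase should be small and should tend to cancel. The forecaster concluded that the two barriers would be essentially equal.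

Here the level is ωB97M-V/def2-TZVP//B3LYP-D3(BJ)/def2-SVP in the gas phase, energies are told in electronic energy and a barrier is measured from the separated molecules, save where something else is named. The blind forecast that the two barriers would come out about the same does not hold: the barrier in electronic energy above the separated molecules at ωB97M-V/def2-TZVP//B3LYP-D3(BJ)/def2-SVP in the gas phase for the (methoxycarbonyl)methyl member, 12.6 kcal/mol, is higher than that for the 3-pyridyl member, 10.1 kcal/mol. On the size of the gap: the blind forecast of 0.4 kcal/mol for the gap between the two barriers in electronic energy above the separated molecules at ωB97M-V/def2-TZVP//B3LYP-D3(BJ)/def2-SVP in the gas phase came out 2.1 kcal/mol too small. In the calculation, the barrier in electronic energy above the separated molecules at ωB97M-V/def2-TZVP//B3LYP-D3(BJ)/def2-SVP in the gas phase of the 3-pyridyl member lies 2.5 kcal/mol below that of the (methoxycarbonyl)methyl member.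

Now the two transition states, each with a ring of five reacting atoms. The changed group hangs on the methylene at C6. The bond to look at now is O3-C6. The optimised structures have C4-C7 at 2.13 Å and O3-C6 at 2.20 Å at the transition state of the 3-pyridyl member, beside C4-C7 at 2.08 Å and O3-C6 at 2.21 Å at the transition state of the (methoxycarbonyl)methyl member. Bond orders are Wiberg bond orders in the IAO basis, at B3LYP-D3(BJ)/def2-SVP. Across the pair, the two members are about the same in the O3-C6 distance, the share of its change in bond order that C4-C7 has made and the share of its change in bond order that O3-C6 has made, all at the transition state. The other new bond is C4-C7, at the terminal carbon. Here C4-C7 at the transition state of the 3-pyridyl member, 2.13 Å, is longer than that bond at the transition state of the (methoxycarbonyl)methyl member, 2.08 Å. On position along the path, the transition state is early in both members.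

Then the far end of the step, the ring as drawn: the reaction energy in electronic energy between the separate, relaxed molecules of the two sides at ωB97M-V/def2-TZVP//B3LYP-D3(BJ)/def2-SVP in the gas phase for the 3-pyridyl member, -54.3 kcal/mol, is lower than that for the (methoxycarbonyl)methyl member, -52.7 kcal/mol. One more pair of barriers to keep beside the first: the barrier in electronic energy above the separated molecules at B3LYP-D3(BJ)/def2-SVP in the gas phase for the (methoxycarbonyl)methyl member, 6.3 kcal/mol, is higher than that for the 3-pyridyl member, 4.8 kcal/mol.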